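In `[CH2:6]=[N+:9]=[N-:3].CC(=O)N[C:7](C)=[CH2:4]>>CC(=O)N[C@@:7]1(C)[CH2:6][N:9]=[N:3][CH2:4]1`, two bonds have to be made: C6-C7 and N3-C4. Nothing breaks outright. C6-N9 drops to a single bond, and C7-C4 drops to a single bond, while N9-N3 stands as a double bond on both sides of the arrow. The partner `[CH2:6]=[N+:9]=[N-:3]` is a chain of three heavy atoms: C6 is a methylene carbon, N9 in the middle carries a formal positive charge, and N3 at the other end carries a formal negative charge. The other partner, `[CH2:4]=[C:7](C)NC(C)=O`, is an alkene with a terminal methylene carbon, C4, and an inner carbon, C7, which bears a methyl group and the nitrogen of an acetamido group. The labels fix the pairing: C6, the carbon end of the chain, joins C7, and N3, the nitrogen end, joins C4. Both connections are made in the same step, and N9 takes up no new bond.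

In `CC(=O)N[C:7]1(C)[CH2:6][N:9]=[N:3][CH2:4]1` the formal charges are gone: N9 and N3 are neutral and joined by a double bond. C6 and C4 are methylene carbons of a five-membered ring, C6 bonded to C7 and N9, C4 bonded to C7 and N3. C7 carries four single bonds, to C6, C4, the methyl carbon and the acetamido nitrogen. The acetamido and methyl groups keep all their own bonds.

At the transition state the reacting atoms form a ring of five atoms. What remains is the height of this saddle point.

Energies are electronic, at B3LYP-D3(BJ)/def2-SVP; the barrier is counted from the complex of the two partners; each number in a solvent rests on single points at the gas-phase geometries and is set against the gas phase; 0.5 kcal/mol or less counts as about the same. The calculation finds a barrier of 21.9 kcal/mol in the gas phase. With the conductor-like model, acetonitrile lowers the barrier by 0.1 kcal/mol; toluene leaves it unchanged to the tenth of a kcal/mol: both count as about the same as in the gas phase. With SMD, acetonitrile lowers the barrier by 0.1 kcal/mol; toluene lowers it by 0.1 kcal/mol: both count as about the same as in the gas phase. The conductor-like model and SMD lie within 0.5 kcal/mol of each other in the barrier, for each solvent. Charges are IAO charges. The labelled atoms are the chain atoms C6, N9 and N3 and the alkene carbons C7 and C4; at them C6-C7 and N3-C4 form, C6-N9 drops to a single bond and C7-C4 drops to a single bond. The labelled atoms bear 0.37 e less charge, whatever its sign, at the transition state than at the reactant end of the path. Take 100 steps computed alike whose labelled atoms bear over 0.10 e less charge, signs aside, at the transition state: acetonitrile in the conductor-like model lowers the barrier in 31 of them, leaves it about the same in 37 and raises it in 32; this step is among the 37 with about the same barrier; in SMD acetonitrile leaves this step's barrier about the same.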